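What bonds have to be made and broken to turn the two molecules of `O=c1o[cH:2][cH:6][cH:9][cH:3]1.CC(=O)N[C:1](C)=[CH2:8]>>CC(=O)N[C@:1]1(C)[C@@H:2]2OC(=O)[C@@H:3]([CH:9]=[CH:6]2)[CH2:8]1` into the one on the right?

Two bonds have to be made, C3-C8 and C2-C1, while the double bonds C8-C1, C3-C9 and C6-C2 drop to single bonds and C9-C6 rises to a double bond. The step drawn here, read from left to right, is a Diels-Alder reaction of a 2-pyrone with an alkene.

The pyrone `O=c1[cH:3][cH:9][cH:6][cH:2]o1` is a six-membered ring of five carbons and one oxygen, with a carbonyl group on a carbon next to that oxygen. In it, C2 carries the ring oxygen and one hydrogen, and C3 carries one hydrogen and is bonded to the carbonyl carbon. The alkene `[CH2:8]=[C:1](C)NC(C)=O` has a methylene end, C8, and its C1 carries a methyl group and the nitrogen of an acetamide group. As for breaking, no bond is lost altogether.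

The product `CC(=O)N[C@@:1]1(C)[CH2:8][C@@H:3]2[CH:9]=[CH:6][C@H:2]1OC2=O` is a bridged bicyclic ester. Its C1 bears the nitrogen, the methyl group, C2 and C8, and C8 is a methylene group between C1 and C3. The ester oxygen and the carbonyl carbon form a bridge from C2 to C3. C1, C2 and C3 each have a defined configuration as drawn.

Each reaction energy is taken between the separate, relaxed molecules of the two sides; only the level of the energy changes: the geometries are those of B3LYP-D3(BJ)/def2-SVP; the energies are electronic, in the gas phase. At B3LYP-D3(BJ)/def2-SVP this step's reaction energy is -23.2 kcal/mol; at ωB97M-V/def2-TZVP it is -29.8 kcal/mol; that is a shift of -6.6 kcal/mol. Over 317 counted steps of this class, the median shift is -5.2 kcal/mol and eight of ten fall between -6.4 kcal/mol and -4.2 kcal/mol; this step, one of those counted, lies under that span. With a further step of this class in hand, take 5.2 kcal/mol off its reaction energy at B3LYP-D3(BJ)/def2-SVP to estimate the one at ωB97M-V/def2-TZVP, give or take 1.2 kcal/mol (how far the span above reaches from its median); the margin tells how well the one level can stand in for the other in this class, not how accurate either is. For this step the rule yields -23.2 kcal/mol less 5.2 kcal/mol, that is -28.4 kcal/mol, where ωB97M-V/def2-TZVP gives -29.8 kcal/mol; the difference, 1.4 kcal/mol, is outside the margin.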